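Look at this step with me before any number appears: `c1nn2c(N3CCCCCCC3)c([c:2]([Cl:1])nc2n1)-c1ccc(C#N)cc1F.C1C[NH:6]CC1>>n1c2n(c(N3CCCCCCC3)c(-c3ccc(cc3F)C#N)[c:2]([NH+:6]3CCCC3)n2)nc1.[Cl-:1]`. The forecaster's first thought was that C2 should be open to attack by N6. What would make it so? The forecaster reasoned that the adjacent ring nitrogen and the fused triazole would activate C2. The aryl ring with its cyano group and fluorine should add a further inductive pull. The eight-membered amine should donate electron density into the ring and slightly deactivate it.

What happens here is an attack by a neutral amine on a chlorine-bearing heteroaryl carbon. Read the two sides and you see what has to change: C2-N6 forms, C2-Cl1 breaks, N6 carries a positive charge in the product, and the chlorine appears as chloride.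

So where should the cost lie? The forecaster argued that a neutral amine and a neutral ring would have to separate charge in the gas phase. The forecaster judged that this separation would be the main difficulty. It reasoned that a discrete addition intermediate would be poorly stabilised, so it expected a single passage. The forecaster pictured the ring carrying the developing negative charge. The hydrogen on N6 could point towards the leaving chloride, and that contact should lower the energy considerably. And the saddle point itself? The forecaster expected N6 to be substantially bonded to C2 there. It expected the C2-Cl1 bond to be clearly stretched.

Now you can turn to the calculation. Counting starts at the isolated molecules, with gas-phase electronic energy. Energies and coordinates stem from OrbMol v2, which is a neural network potential. How high is the climb? This step has a barrier that comes to 7.9 kcal/mol. The blind forecast of 24.0 kcal/mol for the barrier was 16.1 kcal/mol too high. The path began from one starting conformer.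

How is charge shared out at the saddle point? GFN2-xTB yielded charges and Wiberg bond orders. The substrate has taken up electron density at the transition state, and the pyrrolidine has given up electron density at the transition state.

Next, take C2-N6, the bond that forms. For comparison, the computation finds C2-N6 at 1.46 Å at the product end of the path. Beside it stands C2-N6 at 1.74 Å at the saddle. The forecast of 1.70 Å for C2-N6 lay 0.04 Å too short. The optimised structure also shows a C2-N6 bond order of 0.58.

And what of C2-Cl1, the bond that breaks? The saddle point structure has a C2-Cl1 bond order of 0.85. For its length, you read C2-Cl1 at 1.74 Å at the reactant end of the path, and beside that C2-Cl1 at 1.85 Å in the transition structure. The guess of 2.25 Å for C2-Cl1 was 0.40 Å too long. The potential imitates ωB97M-V with def2-TZVPD. To match DFT on similar steps, the energy of the saddle point was lowered by three tenths of a kcal/mol.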